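`FC(F)(F)[C@@H:1]([C@H:5](F)[CH:6]=[CH2:8])[CH:2]=[CH2:3]`

Look at the two carbons in the middle of this molecule. C1 carries the trifluoromethyl group, a hydrogen and a vinyl group made of C2 and C3. Its neighbour C5 carries a fluorine atom, a hydrogen and a second vinyl group, made of C6 and C8. So you have a chain of six carbons, C3, C2, C1, C5, C6 and C8, with a double bond at each end and the two substituted carbons joined in the centre.

The reaction as drawn runs like this: `FC(F)(F)[C@@H:1]([C@H:5](F)[CH:6]=[CH2:8])[CH:2]=[CH2:3]>>FC(F)(F)/[CH:1]=[CH:2]\[CH2:3][CH2:8]/[CH:6]=[CH:5]\F`

Now compare the two sides atom by atom. C8-C3 forms, and it joins the two methylene ends of the chain. C5-C1 breaks. C6-C5 rises to a double bond, and so does C1-C2. C8-C6 drops to a single bond, and so does C2-C3. You now have a new chain, C1, C2, C3, C8, C6 and C5, with the trifluoromethyl group on a double bond at C1 and the fluorine atom on a double bond at C5.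

What kind of step is this? As drawn, from left to right, this step is a Cope rearrangement.

Two conventions hold for everything that comes next. First, the setting, unless another is named: electronic energy, B3LYP-D3(BJ)/def2-SVP, the gas phase, with a barrier measured from the minimum at the reactant end of the path. Second, by bond order is meant the Wiberg bond order in the IAO basis.

Now walk along the path with me. The path has a single stage. Keep your eye on two bonds, C8-C3 and C5-C1. 4% of the way along the stretch of the path in which the bonds change, the electronic energy at B3LYP-D3(BJ)/def2-SVP in the gas phase lies 10.1 kcal/mol above the minimum at the reactant end of the path; C8-C3 measures 2.60 Å (bond order 0.06), C5-C1 measures 1.61 Å (0.90).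

Where does the transition state lie? 53% of the stretch of the path in which the bonds change lies before the transition state.

How far have the bond changes come there? Judged by how far the bond changes have come at the transition state, 50% on average (under 40% early, over 60% late), the transition state is central; the per cent of the stretch says where it lies on the way, which is another measure.

How high is the barrier? The climb comes out as a 30.1 kcal/mol barrier in electronic energy above the minimum at the reactant end of the path at B3LYP-D3(BJ)/def2-SVP in the gas phase, beside a 36.3 kcal/mol barrier in electronic energy above the minimum at the reactant end of the path at ωB97M-V/def2-TZVP//B3LYP-D3(BJ)/def2-SVP in the gas phase.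

At the saddle point, the reacting atoms C1, C2, C3, C8, C6 and C5 form a ring of six atoms, lying roughly as in the chair form of cyclohexane.

Look once again at C8-C3 and C5-C1. 74% of the way along the stretch of the path in which the bonds change, the electronic energy at B3LYP-D3(BJ)/def2-SVP in the gas phase lies 23.9 kcal/mol above the minimum at the reactant end of the path; C8-C3 measures 1.86 Å (bond order 0.75), C5-C1 measures 2.27 Å (0.20).

From the point at 74% of that stretch the energy has 25.5 kcal/mol yet to fall to the minimum at the product end of the path. Then comes a reaction energy of -1.6 kcal/mol in electronic energy between the minima at the two ends of the path at B3LYP-D3(BJ)/def2-SVP in the gas phase.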